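`C/[C:1]([C:9](=O)O)=[CH:2]/[O:3]O`

Read from the drawn structures, C1 of the carbon-carbon double bond bears a methyl group and the carboxylic acid carbon C9, while C2 bears one hydrogen and the hydroperoxy oxygen O3, as the reaction shows: `C/[C:1]([C:9](=O)O)=[CH:2]/[O:3]O>>C[C:1]#[CH:2].O=[C:9](O)[O:3]O`. The steps of one class all share one pattern of changing bonds between the same elements; in this step a carbon-oxygen bond forms, a carbon-carbon bond breaks, a carbon-oxygen bond breaks and a carbon-carbon double bond becomes a triple bond; the members are steps that start from one molecule, taken from a public data set and computed anew. For the class it counts which bonds change and which of them share an atom, nothing else in the molecule; no member has more than 10 non-hydrogen atoms. Two oxygens stand on C9, a carbonyl oxygen and a hydroxyl oxygen, and O3 carries a hydroxyl group of its own. The double bond is drawn with C9 and O3 cis across C1-C2, and with the methyl group trans to O3. One molecule enters the step and two emerge from it, the alkyne propyne, `[CH:2]#[C:1]C`, and the peroxy acid `O=[C:9](O)[O:3]O`. The carboxyl carbon C9 parts from C1 and takes up O3: C9-C1 breaks and C9-O3 forms. In the same step C2-O3 breaks, and C1-C2 becomes a triple bond. At the saddle point the reacting atoms C1, C2, O3 and C9 form a ring of four atoms. In propyne, C1 bears the methyl group and C2 its hydrogen; in the second product, C9 bears the carbonyl oxygen, the hydroxyl oxygen and O3. Gas phase, electronic energies, barriers from the minimum at the reactant end of the path; the geometries come from B3LYP-D3(BJ)/def2-SVP. From B3LYP/def2-SVP to B3LYP-D3(BJ)/def2-SVP this step's barrier goes from 87.2 kcal/mol to 87.5 kcal/mol: by +0.3 kcal/mol. Among the 87 steps of its class computed alike the median move is +0.1 kcal/mol; between -0.6 kcal/mol and +0.7 kcal/mol lie eight of ten: this step lies inside that span. A small median move, +0.1 kcal/mol: the allowance is what to mind; take the barrier at B3LYP/def2-SVP of a next step computed alike and add the median of its class; the barrier at B3LYP-D3(BJ)/def2-SVP should lie within 0.7 kcal/mol of that: eight of ten or more of the counted steps lay inside. Left as it stands, this step's 87.2 kcal/mol at B3LYP/def2-SVP lies 0.3 kcal/mol from its barrier at B3LYP-D3(BJ)/def2-SVP; with the median added the sum reads 87.3 kcal/mol and misses by 0.2 kcal/mol: within the allowance. The 87 steps counted include this step.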